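The bonds to be made in `[BH3-:4][NH3+:6].COC[C:5](COC)=[O:1]>>[BH2:4][NH2:6].COC[CH:5](COC)[OH:1]` are H6-O1 and H4-C5, and the bonds to be broken are H6-N6 and B4-H4: H4 passes from boron to the carbonyl carbon C5, and H6 passes from nitrogen to the carbonyl oxygen O1. The molecule that gives up both hydrogens is ammonia borane, in which B4 and N6 are joined by a single bond and each bears three hydrogens, B4 with a formal negative charge and N6 with a formal positive charge. The molecule that takes them up is a symmetrical ketone: C5 is double-bonded to O1 and carries two methylene groups, and each methylene group bears a methoxy group through its oxygen. The atoms that lose a hydrogen, B4 and N6, are directly bonded, as are the atoms that gain one, C5 and O1. In the product from ammonia borane, B4 and N6 bear two hydrogens each, and the formal charges are gone. C5-O1 drops to a single bond, and the ketone becomes an alcohol: C5 now bears the former H4, and O1 bears the former H6 as a hydroxyl group.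

A card (a summary in numbers, counted over reactions of one class) of this reaction's class rests on 41 reactions that we have computed ourselves; each is, as drawn, a transfer of two hydrogens from an amine borane to a carbonyl group; all of them pair ammonia borane with an aldehyde whose formyl group stands on a saturated carbon, or a ketone, or an amine borane with formaldehyde, an aldehyde whose formyl group stands on a saturated carbon, or a ketone; in all they have 8 to 11 non-hydrogen atoms. The level is ωB97M-V/def2-TZVP//B3LYP-D3(BJ)/def2-SVP in the gas phase, the energies are electronic, and a barrier counts from the separated molecules. The card's barriers have a median of 3.4 kcal/mol; eight of ten lie between 1.3 kcal/mol and 7.8 kcal/mol. For a member left out, the estimate by the others' median lies 2.3 kcal/mol from its calculated barrier on the mean; it comes within two kcal/mol for 46% of the members. Left out in its turn, this reaction is given 3.4 kcal/mol. This reaction's own calculation finds a barrier of 3.8 kcal/mol. Held against the range that eight in ten of the card's barriers fill, this barrier lies inside it. At 0.4 kcal/mol too low, the estimate's miss is smaller than the card's mean error of 2.3 kcal/mol. At the saddle point, eight of ten of the card's reactions show H6-O1 at 1.31 Å to 1.44 Å; estimate 1.39 Å, calculation 1.37 Å; eight of ten of the card's reactions show H4-C5 at 1.37 Å to 1.42 Å; estimate 1.40 Å, calculation 1.37 Å; eight of ten of the card's reactions show H6-N6 at 1.11 Å to 1.18 Å; estimate 1.13 Å, calculation 1.15 Å; eight of ten of the card's reactions show B4-H4 at 1.35 Å to 1.38 Å; estimate 1.36 Å, calculation 1.36 Å.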